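Which atoms change partners in the step `CO[C:9](=[S:4])[O:6][c:7]1ccc(-c2cccnc2)cc1>>CO[C:9]([S:4][c:7]1ccc(-c2cccnc2)cc1)=[O:6]`, and what does the drawing put at each of them?

In the reactant, `CO[C:9](=[S:4])[O:6][c:7]1ccc(-c2cccnc2)cc1`, C9 carries a methoxy group, a double bond to S4 and a single bond to O6. S4 is bonded to C9 alone, while O6 links C9 to C7, a carbon of a benzene ring. The product is `COC(=O)Sc1ccc(-c2cccnc2)cc1`.

The step drawn here, read from left to right, is a 1,3 shift of an aryl group from oxygen to sulfur in O-aryl thiono compounds.

The reactant is a thiocarbonate with S4 as a thione sulfur at C9, and the product is a thiocarbonate with C9 as a carbonyl carbon. The migrating aryl group is attached through C7, which bears no hydrogen; each of its two neighbours in the benzene ring bears one. The ring carbon opposite C7 carries a pyridine ring, joined through a carbon that stands one atom away from the pyridine nitrogen.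

On the product side, C7-S4 is the new bond, and S4 links C9 to the benzene ring. C7-O6 is gone, and C7 passes from O6 to S4. O6-C9 rises to a double bond, which leaves O6 bonded to C9 alone. C9-S4 drops to a single bond. In the product, C9 carries the methoxy group, the double bond to O6 and the single bond to S4.

Both levels are run on one set of geometries, from B3LYP-D3(BJ)/def2-SVP; a reaction energy is the difference between the reactant and the product, each at its lowest located minimum; electronic energies in the gas phase are used throughout. The reaction energy of this step is -15.6 kcal/mol at B3LYP-D3(BJ)/def2-SVP, -17.7 kcal/mol at ωB97M-V/def2-TZVP: the reaction energy shifts by -2.1 kcal/mol. For this class (253 counted steps), the median shift is -1.4 kcal/mol, with eight of ten between -1.9 kcal/mol and -1.0 kcal/mol; among those counted, this step lies under that span. Given a further step of the class, the reaction energy at ωB97M-V/def2-TZVP is estimated as the one at B3LYP-D3(BJ)/def2-SVP less 1.4 kcal/mol, allowing 0.5 kcal/mol (how far that span reaches from its median); it is the shift's spread that the margin measures: how near either level comes to the true value is another matter. For this step the rule yields -15.6 kcal/mol less 1.4 kcal/mol, that is -17.0 kcal/mol; the calculation at ωB97M-V/def2-TZVP has -17.7 kcal/mol; the difference, 0.7 kcal/mol, is outside the margin; taken over unchanged, the value at B3LYP-D3(BJ)/def2-SVP would lie 2.1 kcal/mol from the one at ωB97M-V/def2-TZVP.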